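`Cl[C:1]1=[CH:6]C[CH:7]=[CH:9]1.O=C[C:5](Br)=[CH2:2]>>O=C[C@@:5]1(Br)[C@H:6]2C[C@H:7]([CH:9]=[C:1]2Cl)[CH2:2]1`

`C[C:1]1=[CH:6]C[CH:7]=[CH:9]1.O=C[C:5](Br)=[CH2:2]>>C[C:1]1=[CH:9][C@@H:7]2C[C@H:6]1[C@@:5](Br)(C=O)[CH2:2]2`

Read from left to right, both reactions drawn here are of one class: each is a Diels-Alder reaction.

The single change between the two structures is the group on C1: a chlorine atom in the chloro member, a methyl group in the methyl member. Everything else in the two drawings is alike. One molecule is a cyclopentadiene, a five-membered carbon ring with the double bonds C1-C6 and C9-C7, linked by the single bond C1-C9; an unlabelled methylene carbon closes the ring between C6 and C7. The other molecule is a substituted propenal: C5 carries a bromine atom and a formyl group and is double-bonded to the methylene carbon C2. In both reactions two bonds form, C6-C5 and C7-C2, and none breaks outright. C5-C2, C6-C1 and C9-C7 each drop to a single bond, and C1-C9 rises to a double bond. The changed group sits on C1, one of the diene's two inner carbons. C1 forms neither new bond, and it is directly bonded to C6, which forms one. Each product is a norbornene: a six-membered ring of C5, C6, C1, C9, C7 and C2, bridged between C6 and C7 by the methylene carbon. C1 keeps its group at one end of the ring's double bond.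

The barriers are told in electronic energy, all of them at B3LYP-D3(BJ)/def2-SVP; the zero of both barriers is the separated molecules; each structure is the one optimised in the gas phase, and the solvent model is laid on it by a single point; which barrier is the lower is said only for gaps over 1.0 kcal/mol. In the gas phase the barrier is 4.4 kcal/mol for the chloro member and 2.9 kcal/mol for the methyl member: the methyl member has the lower one, by 1.5 kcal/mol. For the chloro member the barrier in a conductor-like polarizable continuum model of toluene is 5.0 kcal/mol, for the methyl member it is 3.5 kcal/mol; the methyl member's is the lower by 1.5 kcal/mol. The barriers move by +0.6 kcal/mol for the chloro member and by +0.6 kcal/mol for the methyl member between the gas phase and the conductor-like model of toluene; the gap, the methyl member's barrier less the chloro member's, stays at -1.5 kcal/mol: no move, to the tenth. Taking the counted pairs of the class together, 3,493 pairs of 3,736 reactions, the same change of medium moves a barrier by 0.4 kcal/mol in the median and a pair's gap by 0.2 kcal/mol, sizes without sign; eight of ten gaps move by 0.5 kcal/mol or less; 2,041 of the pairs have a gap that is called in the gas phase: in the conductor-like model of toluene the order is kept in 1,891 of these, turned round in none and too close to call in 150; the count holds this pair too. Where a further pair of the class comes in, the gap in the gas phase stands for the gap in the conductor-like model of toluene, give or take 0.5 kcal/mol in eight cases of ten; against a gap's 0.2 kcal/mol, a barrier's own median move is 0.4 kcal/mol: twice as much or more; these numbers leave aside how near the continuum model comes to the truth. This pair's own move of the gap, 0.0 kcal/mol, lies within the 0.5 kcal/mol of eight in ten; the methyl member has the lower barrier in the gas phase and in the conductor-like model of toluene alike: the order holds.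

How often such an estimate holds was counted on some computed cases of the class; for further cases it may hold less often.

The gas-phase barriers are better taken from ωB97M-V/def2-TZVP, which on the same geometries gives 12.1 kcal/mol for the chloro member and 10.5 kcal/mol for the methyl member.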